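Which bonds have to be made and broken, atom by atom, in `CN(C)C(=O)[CH:3]=[CH2:8].C[C:2](=[O:7])[O:1][OH:9]>>CN(C)C(=O)[C@H:3]1[CH2:8][O:9]1.C[C:2]([OH:7])=[O:1]`? The step drawn here, read from left to right, is an epoxidation of an alkene by a peracid (the Prilezhaev reaction). Three bonds form: C8-O9, C3-O9 and H9-O7. Two bonds break: O9-H9 and O9-O1. Three more change as drawn: C8-C3 drops to a single bond, C2-O7 drops to a single bond, and O1-C2 rises to a double bond.

What are the two molecules that meet? The first is `[CH2:8]=[CH:3]C(=O)N(C)C`, an alkene whose double bond joins C3 and C8. The second is the peracid `C[C:2](=[O:7])[O:1][OH:9]`. Its reacting chain runs from C2 through O1 to O9, and O9 carries H9. C2 also bears a methyl group and is doubly bonded to O7.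

What sits on the two alkene carbons? C8 is a methylene end, with two hydrogens and no other group. C3 bears one hydrogen and the dimethylamide group, attached through that group's carbonyl carbon. The nitrogen of this group carries two methyl groups. None of the bonds inside the dimethylamide group stands among those that change.

What becomes of O9? In the peracid it is bonded to O1 and to H9. In the product it has lost both of these partners and is bonded to C3 and C8 instead. The oxygen atom has passed from the peracid to the alkene.

Where does H9 go? It ends on O7, the oxygen drawn as the carbonyl oxygen of the peracid. O1, which held O9 in the peracid, is now the oxygen doubly bonded to C2. The two oxygens on C2 have thus exchanged their roles, while the methyl group on C2 stays in place.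

What stands on the right of the arrow? One product is `CN(C)C(=O)[C@H:3]1[CH2:8][O:9]1`, which contains a ring of three atoms: C3, C8 and O9. C3 keeps its hydrogen and the dimethylamide group and is drawn with a defined configuration, and C8 keeps its two hydrogens. The other product is the carboxylic acid `C[C:2](=[O:1])[OH:7]`, with the former H9 on O7.

A bond's progress is the share made of its change in Wiberg bond order from end to end of the path; the energies, electronic, in the gas phase, at B3LYP-D3(BJ)/def2-SVP, count from the complex of the two partners. The step has a barrier of 20.1 kcal/mol and a reaction energy of -55.0 kcal/mol. At the saddle point C8-O9 measures 1.99 Å (bond order 0.36), C3-O9 measures 2.10 Å (bond order 0.29), H9-O7 measures 1.57 Å (bond order 0.18), O9-H9 measures 1.02 Å (bond order 0.69) and O9-O1 measures 1.85 Å (bond order 0.50). On the mean the several forming and breaking bonds have come 30% of their way at the saddle point; the 120 steps of its class computed alike show a median of 28%, eight of ten between 23% and 32%: this step lies inside that span. Up to a reaction energy of -52.6 kcal/mol, their median, these steps make up the more downhill half, with saddle points at a median of 27%; the other half at 29%: in this class the bonds have come less far at the saddle points of the more downhill steps; this step is of the more downhill half. Three classes, computed alike and ordered by their median reaction energies, each with that median and, behind it, the median of how far the bonds have come at its saddle points: this step's own class, 120 steps: -52.6 kcal/mol, 28%; 94 steps of the kind a six-electron ring closure of a dienylketene to a cyclohexa-2,4-dienone: -28.2 kcal/mol, 28%; 58 steps of the kind a 1,5-electrocyclisation of a vinyldiazo compound to a 3H-pyrazole: -2.4 kcal/mol, 41%. At the more reliable ωB97M-V/def2-TZVP the median reaction energy for the 1,5-electrocyclisation of a vinyldiazo compound to a 3H-pyrazole would be about -9 kcal/mol in place of -2.4 kcal/mol.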